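In `C[C:8]1(C)[N:7]=[N:1][C:3](CC(F)F)(CC(F)F)[S:6]1>>C[C:8](C)=[S+:6][C-:3](CC(F)F)CC(F)F.[N:7]#[N:1]` two bonds have to break, C8-N7 and N1-C3, and the drawing shows none that forms. The reactant is a ring of five atoms: S6 links C8, which carries two methyl groups, to C3, which carries two difluoroethyl groups, and the nitrogens N7 and N1 complete the ring. N7 and N1 leave as dinitrogen, and N7-N1 rises to a triple bond. What remains is an open chain of three atoms, C8, S6 and C3, with a formal positive charge on S6 and a formal negative charge on C3. In that fragment C8-S6 rises to a double bond.

As drawn, from left to right, this step is a loss of dinitrogen from a 2,5-dihydro-1,3,4-thiadiazole to a reactive thiocarbonyl ylide, which goes on to a thiirane in the Barton-Kellogg olefination.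

Two bonds broken, a ring opened and a fragment with separated formal charges: how high is the saddle point between this ring and its two products, and how far apart in energy do the two sides lie? How much does each answer differ from one level of theory to the next?

The saddle point and the minima on both sides were optimised at B3LYP-D3(BJ)/def2-SVP in the gas phase, and each further level below is a single point on those optimised structures. Energies are given in electronic energy at B3LYP-D3(BJ)/def2-SVP in the gas phase, unless something else is named, and a barrier is counted from the reactant at its lowest located minimum. The ring faces a 30.7 kcal/mol barrier in electronic energy above the reactant at its lowest located minimum at B3LYP-D3(BJ)/def2-SVP in the gas phase on the way to dinitrogen and the open fragment. For the step as a whole, the calculation arrives at a reaction energy in electronic energy between the separate, relaxed molecules of the two sides at B3LYP-D3(BJ)/def2-SVP in the gas phase that comes to 16.5 kcal/mol.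

Both values belong to the level on which the structures were optimised. Now the single points, taken one level after another.

The first is M06-2X/6-311+G(d,p). What does it give for the two quantities? The ring here faces a 34.8 kcal/mol barrier in electronic energy above the reactant at its lowest located minimum at M06-2X/6-311+G(d,p)//B3LYP-D3(BJ)/def2-SVP in the gas phase. The step as a whole comes with a reaction energy in electronic energy between the separate, relaxed molecules of the two sides at M06-2X/6-311+G(d,p)//B3LYP-D3(BJ)/def2-SVP in the gas phase that comes to 15.9 kcal/mol. As for the shift, in electronic energy in the gas phase, the change from B3LYP-D3(BJ)/def2-SVP to M06-2X/6-311+G(d,p)//B3LYP-D3(BJ)/def2-SVP raises the barrier, counted from the reactant at its lowest located minimum, by 4.1 kcal/mol.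

The second single-point level is ωB97X-D/def2-TZVP, and the same two questions apply. The saddle point lies behind a 34.4 kcal/mol barrier in electronic energy above the reactant at its lowest located minimum at ωB97X-D/def2-TZVP//B3LYP-D3(BJ)/def2-SVP in the gas phase. For the step as a whole there is a reaction energy in electronic energy between the separate, relaxed molecules of the two sides at ωB97X-D/def2-TZVP//B3LYP-D3(BJ)/def2-SVP in the gas phase that comes to 9.8 kcal/mol. Finally, in electronic energy in the gas phase, the change from B3LYP-D3(BJ)/def2-SVP to ωB97X-D/def2-TZVP//B3LYP-D3(BJ)/def2-SVP raises the barrier, counted from the reactant at its lowest located minimum, by 3.7 kcal/mol.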